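`C/[CH:8]=[CH:7]/[CH2:3][S@@:6](C)=[O:5]`

C8-O5 has to form and C3-S6 has to break in `C/[CH:8]=[CH:7]/[CH2:3][S@@:6](C)=[O:5]>>C[C@@H:8]([CH:7]=[CH2:3])[O:5][S:6]C`: what happens at the other reacting atoms?

The step drawn here, read from left to right, is a [2,3]-sigmatropic rearrangement of an allylic sulfoxide or selenoxide (the Mislow-Evans type). In the reactant, S6 bears a methyl group, doubly bonded O5 and C3, a methylene carbon joined to C7; the C8-C7 double bond is trans, with a methyl group on C8. The product is a sulfenate ester: O5 links S6 to C8, and C8 bears a methyl group, a hydrogen and the vinyl group of C7 and C3. C7-C3 rises to a double bond, C8-C7 drops to a single bond and S6-O5 drops to a single bond. At the saddle point the reacting atoms form a ring of five atoms. S6 is a stereocentre as drawn in the reactant, and C8 is one in the product.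

Each barrier stands above the reactant at its lowest located minimum; every barrier here is an electronic energy at B3LYP-D3(BJ)/def2-SVP; no structure was relaxed in a solvent model: each such model acts on the gas-phase geometries as they are. This step has a barrier of 11.5 kcal/mol in the gas phase and one of 13.2 kcal/mol in a conductor-like polarizable continuum model of toluene, and the shift is +1.7 kcal/mol. In the class as counted, 157 steps, eight of ten shifts lie from +1.0 kcal/mol to +1.8 kcal/mol, around a median of +1.5 kcal/mol; this step is one of the counted; it lies within that span. When a further step of the class is taken up, its barrier in the gas phase plus 1.5 kcal/mol stands for the one in the conductor-like model of toluene, the margin being 0.5 kcal/mol, the span's greatest distance from the median; the margin is as wide as the shift scatters in the class and says nothing of a model's accuracy. Taking this step as the case, 11.5 kcal/mol plus 1.5 kcal/mol is 13.0 kcal/mol; the barrier computed in the conductor-like model of toluene is 13.2 kcal/mol; the gap, 0.2 kcal/mol, lies inside the margin; without the 1.5 kcal/mol of the rule the gap is 1.7 kcal/mol. On the same geometries the more reliable ωB97M-V/def2-TZVP gives this step a gas-phase barrier of 23.8 kcal/mol.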